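I start with the drawing. The step is `[CH2:2]=[NH+:3][CH2-:9].CC(C)(C)O/[CH:6]=[CH:4]\C>>CC(C)(C)O[C@H:6]1[CH2:9][NH:3][CH2:2][C@H:4]1C`. I read the alkene partner. C6 carries the tert-butoxy group, bound through oxygen. C4 carries a methyl group. Each alkene carbon also holds one hydrogen. The alkene is drawn with the oxygen and the methyl group cis across C4-C6. Now the other partner. C2 and C9 are both methylene ends, each with two hydrogens. N3 stands between them and carries one hydrogen. C2-N3 is drawn double, and N3 holds the formal plus charge. C9 holds the formal minus charge. As drawn, from left to right, this step is a 1,3-dipolar cycloaddition of an azomethine ylide to an alkene.

The labels give me the new connections. Two bonds form: C2-C4 and C9-C6. That pairing puts the methyl-bearing C4 beside C2 and the oxygen-bearing C6 beside C9. C4-C6 drops to a single bond. C2-N3 drops to a single bond. The product ring holds C2, N3, C9, C6 and C4, five atoms in all. In the drawn product N3 keeps its hydrogen and has no formal charge, and C9 has none either. The methyl group stays on C4 and the tert-butoxy group stays on C6. The transition state here is endo, with methyl as the reference group. The path runs in one stage.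

Now I want numbers along the path, and I fix the terms. Unless the sentence names something else, read every energy as electronic energy at B3LYP-D3(BJ)/def2-SVP in the gas phase and every barrier as measured from the complex of the two partners. By bond order is meant the Wiberg bond order in the IAO basis, by charge the IAO charge.

I look at C2-C4 and C9-C6. How long are these two contacts near the start of the stretch? 2% into the stretch of the path in which the bonds change, the electronic energy at B3LYP-D3(BJ)/def2-SVP in the gas phase stands at 9.8 kcal/mol above the complex of the two partners; C2-C4 is 2.88 Å long (bond order 0.05), C9-C6 is 2.86 Å long (0.05).

I keep my eye on C4 and C6 as I go on. Where does the transition state lie? The transition state is reached at 38% of the stretch of the path in which the bonds change. How high is it? The calculation gives a barrier that comes to 14.9 kcal/mol in electronic energy above the complex of the two partners at B3LYP-D3(BJ)/def2-SVP in the gas phase. Beside it stands a barrier that comes to 14.2 kcal/mol in electronic energy above the complex of the two partners at ωB97M-V/def2-TZVP//B3LYP-D3(BJ)/def2-SVP in the gas phase. How far have the bond changes at C2, C4, C6 and C9 come at the transition state? Judged by how far the bond changes have come at the transition state, 28% on average (under 40% early, over 60% late), the transition state is early; the per cent of the stretch says where it lies on the way, which is another measure.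

I go to C2-C4 and C9-C6 once more. How long are they at the close of the stretch? 100% into the stretch of the path in which the bonds change, the electronic energy at B3LYP-D3(BJ)/def2-SVP in the gas phase stands at 41.3 kcal/mol below the complex of the two partners; C2-C4 is 1.67 Å long (bond order 0.94), C9-C6 is 1.70 Å long (0.91).

The path goes on beyond the point at 100% of that stretch: the energy there is still 9.6 kcal/mol above the minimum at the product end of the path. I write down a reaction energy that comes to -50.9 kcal/mol in electronic energy between the minima at the two ends of the path at B3LYP-D3(BJ)/def2-SVP in the gas phase. This step's reaction energy is better taken from ωB97M-V/def2-TZVP, which on the same geometries gives -61.5 kcal/mol.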